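The reactant `COC[CH2:2][CH2:6][Se@@:5](C)=[O:1]` is an open chain with selenium near one end. Se5 carries three groups: a methyl group, the oxygen O1, drawn with a double bond, and the methylene carbon C6. Next to C6 stands C2, which carries the hydrogen H2 and a methoxymethyl group. Counted along the bonds, O1 and H2 are linked through Se5, C6 and C2.

The reaction as drawn is `COC[CH2:2][CH2:6][Se@@:5](C)=[O:1]>>COC[CH:2]=[CH2:6].C[Se:5][OH:1]`. As drawn, from left to right, this step is a selenoxide syn elimination. Comparing the two sides, H2 leaves C2 and ends on O1, so H2-O1 forms and H2-C2 breaks. C6-Se5 breaks in the same step. On the carbon side, C2-C6 rises to a double bond, which gives the alkene `[CH2:6]=[CH:2]COC` with the methoxymethyl group on C2. On the selenium side, Se5-O1 drops to a single bond, and the second product `C[Se:5][OH:1]` holds Se5 with its methyl group and O1 with the former H2. The drawing names these changes; it leaves open how high the path climbs, where along it the transition state lies, and in what order the bonds move. Those are the matters the calculation can address.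

Barriers are counted from the minimum at the reactant end of the path; unless something else is named they are given in electronic energy, in the gas phase, at B3LYP-D3(BJ)/def2-SVP. By bond order is meant the Wiberg bond order in the IAO basis. Along the path the atoms to watch are H2, O1, C2, C6 and Se5, through the three bonds drawn as forming or breaking. 3% into the stretch of the path in which the bonds change, the electronic energy at B3LYP-D3(BJ)/def2-SVP in the gas phase stands at 7.2 kcal/mol above the minimum at the reactant end of the path; H2-O1 is 1.95 Å long (bond order 0.06), H2-C2 is 1.11 Å long (0.87), C6-Se5 is 2.12 Å long (0.79).

Where does the transition state lie? The transition state comes at 41% of the stretch of the path in which the bonds change. How high does it stand? The calculation gives a barrier of 19.4 kcal/mol in electronic energy above the minimum at the reactant end of the path at B3LYP-D3(BJ)/def2-SVP in the gas phase. Right beside it stands a barrier of 27.6 kcal/mol in electronic energy above the minimum at the reactant end of the path at ωB97M-V/def2-TZVP//B3LYP-D3(BJ)/def2-SVP in the gas phase. How far have the bond changes come there? Judged by how far the bond changes have come at the transition state, 46% on average (under 40% early, over 60% late), the transition state is central; the per cent of the stretch says where it lies on the way, which is another measure. The path runs in one stage.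

Do H2-C2 and H2-O1 change together or one after the other? Along the path H2-C2 and H2-O1 change together. And how do these two stand at the transition state? H2-C2 and H2-O1 are about equally far along at the transition state. Where along the stretch does each of the three bonds reach its midpoint? H2-C2 is half changed at 41% of the stretch of the path in which the bonds change, H2-O1 is half changed at 42% of that stretch, and C6-Se5 is half changed at 43% of that stretch.

Then H2-O1, H2-C2 and C6-Se5 come into view again, past the transition state. 75% into the stretch of the path in which the bonds change, the electronic energy at B3LYP-D3(BJ)/def2-SVP in the gas phase stands at 5.9 kcal/mol above the minimum at the reactant end of the path; H2-O1 is 0.99 Å long (bond order 0.79), H2-C2 is 1.87 Å long (0.08), C6-Se5 is 2.76 Å long (0.13). In the calculation, the point at 75% of that stretch is not the path's end: its energy stands 9.5 kcal/mol above the minimum at the product end of the path. The calculation finds a reaction energy in electronic energy between the minima at the two ends of the path at B3LYP-D3(BJ)/def2-SVP in the gas phase that comes to -3.6 kcal/mol.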